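I begin with what the forecaster could see. It could see the structures and which bonds change. It could see no computed number. The step it saw is this: `C1[NH+:4]([C@]([O-:1])(OCC(F)(F)F)c2c([nH]c(n2)-c2cccc(Cl)c2)C(=O)N(C)Cc2ccccc2)CCC1.[c:5]1(cccc[nH:9]1)=[O:2]>>c1ccc(CN(C(=O)c2c([C@]([N:4]3CCCC3)(OCC(F)(F)F)[OH:1])nc(-c3cc(ccc3)Cl)[nH]2)C)cc1.c1c[n:9][c:5]([OH:2])cc1`. As drawn, the step is a proton relay via 2-pyridone that turns a zwitterionic tetrahedral adduct into the neutral form.

I read the drawing before anything else. O1 bears the negative charge. N4 bears the positive charge and carries H4. The carbon that holds O1 and N4 also carries the trifluoroethoxy group and the imidazole ring. In the pyridone, N9 bears H9 and C5 bears O2. Two bonds must form, O1-H9 and H4-O2. Two must break, N4-H4 and N9-H9. In the products O1 bears the former H9, N4 is neutral and O2 bears the former H4.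

Now the forecast, before any number. The forecaster reasoned that adjacent separated charges would be very unfavorable in the gas phase. It expected the alkoxide O1 to be by far the strongest base present, even with the trifluoroethoxy group weakening it. The forecaster thought H9 would move first, drawn by O1. It expected the ring to take on pyridonate character, and that this would make O2 much more basic and pull H4 over. The forecaster reasoned that H9 would sit somewhat past the midpoint toward O1 at the saddle. It expected H4 to be only modestly stretched from N4. The forecaster judged that the partners would lie preorganized, so the barrier should be low. It thought free energy corrections would change little between two similar cyclic structures.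

Now the calculation. The origin of the energies and coordinates is a neural network potential named OrbMol v2. Counting starts at the minimum at the start of the path, with gas-phase free energy (Grimme's treatment of low modes, at 298 K and 1 atm); at the reactant end the molecules form one complex.

The height comes next. I get a barrier of 1.8 kcal/mol. The blind guess of 3.0 kcal/mol for the barrier lay 1.2 kcal/mol too high. Next comes a -1.8 kcal/mol reaction energy, between the two end minima, the products lying together as one complex. The start is one located arrangement of the partners, in one conformer, which need not be the lowest.

I turn to the bonds. Bond orders are of Wiberg's kind, from GFN2-xTB.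

H9 comes up now. The reactant has an N9-H9 distance of 1.05 Å in the path's first minimum. At the transition state I find an N9-H9 length of 1.37 Å at the saddle point beside an N9-H9 bond order of 0.34. On the oxygen side I read an O1-H9 bond order of 0.52 and an O1-H9 distance of 1.14 Å in the transition state. The guess of 1.20 Å for O1-H9 came out 0.06 Å too long. The product has O1-H9 of length 1.00 Å at the product end.

Now O2. The saddle point has H4-O2 of length 1.43 Å at the saddle point beside an H4-O2 bond order of 0.24. The product has H4-O2 of length 1.00 Å at the path's end. In the pyridone ring, the saddle point shows an O2-C5 bond order of 1.37 in the transition structure.

That leaves N4. The reactant has N4-H4 measuring 1.04 Å at the start of the path. At the transition state I read an N4-H4 bond order of 0.64 at the saddle and an N4-H4 distance of 1.12 Å at the transition state. The guess of 1.15 Å for N4-H4 came out 0.03 Å too long. The potential approximates ωB97M-V/def2-TZVPD. The energy of the saddle point was lowered by three tenths of a kcal/mol, to match DFT on related steps.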